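`COC(=O)[C@@H]1[C@@H](C(C)=O)[C@H:9]2[N:5]=[N:3][C@:2]1(C)[N:8]=[N:1]2`

Trust no name yet; look at the drawing. C2 carries a methyl group, and its ring neighbour carries the ester group. C9 carries a single hydrogen, and its ring neighbour carries the acetyl group. Those two substituted ring carbons are bonded to each other, so C2 and C9 are linked by a two-carbon bridge. C2 is also bonded to N3 and N8, and C9 to N5 and N1. N5 and N3 share a double bond, and so do N8 and N1, which gives two further bridges between C2 and C9, each of two nitrogen atoms.

The step as drawn runs `COC(=O)[C@@H]1[C@@H](C(C)=O)[C@H:9]2[N:5]=[N:3][C@:2]1(C)[N:8]=[N:1]2>>COC(=O)[C@@H]1[C@@H](C(C)=O)[CH:9]=[N:5][N:3]=[C:2]1C.[N:1]#[N:8]`. As drawn, from left to right, this step is a retro-Diels-Alder loss of dinitrogen from the bicyclic adduct of an azine and an alkene. Read off the two sides, C2-N8 and N1-C9 break, and N8 and N1 leave as dinitrogen. C2-N3 and C9-N5 each rise to a double bond and N8-N1 to a triple bond, while N5-N3 drops to a single bond.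

What should one believe before any number? The forecaster reasoned that a stable dinitrogen molecule should pull the step strongly forward and hold the barrier down. The forecaster expected an early transition state, with both breaking bonds only moderately stretched. The forecaster argued that the more substituted C2 should better support the partial radical or cationic character of a lengthening bond. So the forecaster expected C2-N8 to change before N1-C9. It expected both to change in one continuous stage, through a single transition state and no intermediate.

Each of those claims goes to the calculation. For all that follows, energies are given in electronic energy at B3LYP-D3(BJ)/def2-SVP in the gas phase, unless something else is named, and a barrier is counted from the minimum at the reactant end of the path. Likewise, by bond order is meant the Wiberg bond order in the IAO basis, by charge the IAO charge.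

How far have C2-N8 and N1-C9 stretched on the climb? At 25% of the stretch of the path in which the bonds change the electronic energy at B3LYP-D3(BJ)/def2-SVP in the gas phase is 8.9 kcal/mol above the minimum at the reactant end of the path, with C2-N8 at 1.79 Å (bond order 0.61), N1-C9 at 1.74 Å (0.66). Where along this stretch does the saddle point sit? The transition state comes at 29% of the stretch of the path in which the bonds change. How high does it stand? The calculation returns a barrier in electronic energy above the minimum at the reactant end of the path at ωB97M-V/def2-TZVP//B3LYP-D3(BJ)/def2-SVP in the gas phase that comes to 12.1 kcal/mol. Beside it stands a barrier in electronic energy above the minimum at the reactant end of the path at B3LYP-D3(BJ)/def2-SVP in the gas phase that comes to 9.1 kcal/mol. The blind forecast of 16.0 kcal/mol for the barrier in electronic energy above the minimum at the reactant end of the path at B3LYP-D3(BJ)/def2-SVP in the gas phase came out 6.9 kcal/mol too high.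

In what sequence do C2-N8 and N1-C9 change? The blind forecast that C2-N8 would change before N1-C9 along the path does not hold: along the path C2-N8 and N1-C9 change together. Where does each bond pass its own midpoint? C2-N8 reaches half of its change at 33% of the stretch of the path in which the bonds change, and N1-C9 reaches half of its change at 36% of that stretch. How do N1-C9 and C2-N8 compare at the saddle point? At the transition state, C2-N8 and N1-C9 are about equally far along. As for position, the blind forecast that the transition state would be early does not hold: the two breaking bonds have made 41% of their change in bond order at the transition state, on average: by that measure (under 40% early, over 60% late) it is central; where it lies on the way, in per cent of the stretch, is another measure. The blind forecast that the path would run in one stage holds: along the path the bonds change in one stage.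

What is left of C2-N8 and N1-C9 further along? At 98% of the stretch of the path in which the bonds change the electronic energy at B3LYP-D3(BJ)/def2-SVP in the gas phase is 20.0 kcal/mol below the minimum at the reactant end of the path, with C2-N8 at 2.47 Å (bond order 0.05), N1-C9 at 2.45 Å (0.05). At 98% of that stretch the path is not yet at its end: the energy there lies 17.2 kcal/mol above the minimum at the product end of the path. The calculation gives a reaction energy of -37.2 kcal/mol in electronic energy between the minima at the two ends of the path at B3LYP-D3(BJ)/def2-SVP in the gas phase.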